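What stands on and next to the reacting atoms can be read off the reaction as drawn: `CC(=O)c1cccc([C:3]#[N+:7][S-:5])c1.N#C[C:1]#[C:6]C#N>>CC(=O)c1cccc(-[c:3]2[n:7][s:5][c:6](C#N)[c:1]2C#N)c1`. As drawn, from left to right, this step is a 1,3-dipolar cycloaddition of a nitrile sulfide to an alkyne.

In the nitrile sulfide `CC(=O)c1cccc([C:3]#[N+:7][S-:5])c1` the reacting atoms form a chain that runs C3, N7, S5. C3 carries a benzene ring, and on that ring an acetyl group stands meta to the carbon bonded to C3. N7 has C3 and S5 as its two neighbours and bears the formal positive charge. S5 ends the chain, has N7 as its single neighbour and bears the formal negative charge. C3 and N7 are joined by a triple bond as drawn.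

The alkyne `N#C[C:1]#[C:6]C#N` has a triple bond between C1 and C6, and each of these two carbons carries one cyano group. Neither alkyne carbon bears a hydrogen. With the same group on C1 and on C6, the two ways of placing the alkyne against the nitrile sulfide lead to one constitution, apart from the labels.

Two bonds form: C3-C1 joins the aryl-bearing carbon of the nitrile sulfide to one alkyne carbon, and S5-C6 joins the sulfur end to the other. No atom leaves. C3-N7 and C1-C6, each a triple bond on the left, stand as ring bonds of the product on the right. The bonds of the cyano groups, the acetyl group and the benzene ring stay as drawn.

New in the product `CC(=O)c1cccc(-[c:3]2[n:7][s:5][c:6](C#N)[c:1]2C#N)c1` is a five-membered ring of C3, N7, S5, C6 and C1, an isothiazole. C3 now bears the aryl group and C1 as its carbon neighbours, C1 and C6 each bear a cyano group on the ring, S5 has N7 and C6 as neighbours, and the formal charges of the nitrile sulfide are gone.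

Geometries from B3LYP-D3(BJ)/def2-SVP; on them electronic energies in the gas phase, barriers from the complex of the two partners. From the separated molecules this step's barrier at B3LYP-D3(BJ)/def2-SVP reads 0.2 kcal/mol; they first bind to a complex 9.1 kcal/mol below them, and from that complex the barriers here are counted. One caution: in a basis of this size each partner borrows the other's basis functions once the two are close, which lowers the complex and the transition state by a few kcal/mol against the separated molecules (basis-set superposition). The barrier of this step: 9.3 kcal/mol at B3LYP-D3(BJ)/def2-SVP; 8.7 kcal/mol at B3LYP-D3(BJ)/def2-TZVP; the move, -0.6 kcal/mol. In its class, 363 steps computed alike, the same change comes to +0.5 kcal/mol in the median and to between -0.4 kcal/mol and +1.0 kcal/mol in eight of ten: this step lies under the lower end of that span. The class's median move, +0.5 kcal/mol, is small: what counts on a next step of this class computed alike is the allowance: the barrier at B3LYP-D3(BJ)/def2-SVP with the median added came within 0.9 kcal/mol of the barrier at B3LYP-D3(BJ)/def2-TZVP in eight of ten or more of these steps. This step's own sum, 9.8 kcal/mol, misses its barrier at B3LYP-D3(BJ)/def2-TZVP by 1.1 kcal/mol: more than the allowance; with nothing added the two barriers lie 0.6 kcal/mol apart; this step is one of the 363 steps counted.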